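In the reaction `N#C[C:1]1=[CH:4]C[CH:7]=[CH:8]1.N#C[C:6]#[CH:9]>>N#C[C:1]1=[CH:8][C@H:7]2C[C@@H:4]1[C:6](C#N)=[CH:9]2`, the bonds that have to be made are C4-C6 and C7-C9, and no bond has to be broken outright. The diene is a cyclopentadiene: a ring of five carbon atoms in which C4 is doubly bonded to C1 and C7 to C8, C1 is singly bonded to C8, and a methylene group links C4 to C7. A cyano group sits on C1, an inner carbon of the diene and the neighbour of the end atom C4; C4, C7 and C8 each bear one hydrogen. The partner is cyanoacetylene, an alkyne whose triple bond C6-C9 has a cyano group on C6 and a hydrogen on C9. Between reactants and product, C4-C1 and C8-C7 drop to single bonds, C1-C8 rises to a double bond, and C6-C9 drops to a double bond. The product has a new ring of six carbon atoms, in which C6 and C9 lie between C4 and C7, and C4 and C7 are now each bonded to four atoms. 36 reactions that we have computed ourselves make up a card (the numbers of one class's reactions, counted together) of this reaction's class: each is, as drawn, a Diels-Alder reaction with an alkyne as the dienophile; without exception they pair cyanoacetylene or dicyanoacetylene with a cyclopentadiene or a furan that bears one group, or with a 1,3-butadiene that bears one or two groups; their size: 10 to 11 non-hydrogen atoms in all. The level is ωB97M-V/def2-TZVP//B3LYP-D3(BJ)/def2-SVP in the gas phase, the energies are electronic, and a barrier counts from the separated molecules. From 15.7 kcal/mol to 22.2 kcal/mol run the middle eight tenths of the card's barriers; the median of all is 17.5 kcal/mol. Estimating each member by the median of all the others gives a mean absolute error of 2.0 kcal/mol, and 64% of the members come out within two kcal/mol. The estimate for this reaction is 17.4 kcal/mol: the median of the members beside it. This reaction's barrier from the calculation itself is 17.8 kcal/mol. This reaction's barrier falls inside the span of eight of ten of the card's barriers. Estimate and calculation lie 0.4 kcal/mol apart, the estimate too low; on the mean the card errs by 2.0 kcal/mol, so this miss is the smaller. For the two forming bonds the card keeps two counts: one of the shorter and one of the longer in each reaction; at the saddle point, the shorter forming bond (C7-C9 here): between 1.97 Å and 2.21 Å in eight of ten of the card's reactions, 2.07 Å by the card's estimate, 2.13 Å in the calculation; the longer forming bond (C4-C6 here): between 2.37 Å and 2.76 Å in eight of ten of the card's reactions, 2.52 Å by the card's estimate, 2.40 Å in the calculation.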